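`O=[c:8]1[o:5][c:7](-c2cccc(C3CC3)c2)[n:1][s:4]1`

Two bonds have to break: C7-O5 and S4-C8. I look for a new bond between two atoms and find none in this step. C8-O5 rises to a double bond. Once both ring bonds are cut, C8 leaves with O5 and with the oxygen already doubly bonded to C8, and that piece of the ring is carbon dioxide. C7-N1 is drawn as a triple bond on the product side. What stays behind is a chain of C7, N1 and S4, with a formal plus charge on N1 and a formal minus charge on S4. I write the step out once, for the cyclopropyl member: `O=[c:8]1[o:5][c:7](-c2cccc(C3CC3)c2)[n:1][s:4]1>>O=[C:8]=[O:5].c1cc(C2CC2)cc([C:7]#[N+:1][S-:4])c1`. The labels read the same way in all four members.

Now the ring itself. As drawn it has five atoms: sulfur, nitrogen, oxygen and two carbons. I walk around it from C7 and meet O5, C8, S4 and N1, and then I am back at C7. O5 and C8 are neighbours in the ring. The aryl ring hangs on C7. That much is common ground.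

What differs? One group on the aryl ring, and nothing else. I write down the four reactants. With the cyclopropyl group it is `O=[c:8]1[o:5][c:7](-c2cccc(C3CC3)c2)[n:1][s:4]1`. With the formyl group it is `O=Cc1cccc(-[c:7]2[n:1][s:4][c:8](=O)[o:5]2)c1`. With the methoxymethyl group it is `COCc1cccc(-[c:7]2[n:1][s:4][c:8](=O)[o:5]2)c1`. With the acetyl group it is `CC(=O)c1cccc(-[c:7]2[n:1][s:4][c:8](=O)[o:5]2)c1`. I count along the aryl ring in each one. The varied group stands meta to C7 every time, with one aryl carbon between the two points of attachment. Its place is therefore fixed, and only its identity changes. The group is attached to none of the five atoms of the reacting ring. None of the bonds that change lies inside it.

I can sort the four by the atom that joins the group to the aryl ring. In the formyl and acetyl members, that atom is a carbon with a double bond to oxygen. In the cyclopropyl and methoxymethyl members, it is a carbon with four single bonds. That gives me two pairs, and I keep them in mind. Does this sorting appear in the energies? How high is the barrier in each member, and what does the whole step cost?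

I need energies now. Unless something else is named, an energy here is an electronic energy at ωB97M-V/def2-TZVP on geometries from B3LYP-D3(BJ)/def2-SVP in the gas phase, and a barrier is counted from the reactant at its lowest located minimum.

I take the barriers for all four at once. In the calculation, in rising order of the barrier in electronic energy above the reactant at its lowest located minimum at ωB97M-V/def2-TZVP//B3LYP-D3(BJ)/def2-SVP in the gas phase: the cyclopropyl member, 40.7 kcal/mol, and the methoxymethyl member, 41.2 kcal/mol, about the same; the acetyl member, 42.3 kcal/mol, and the formyl member, 42.4 kcal/mol, about the same. The whole spread is a range of 1.7 kcal/mol between the lowest and the highest value of the barrier in electronic energy above the reactant at its lowest located minimum at ωB97M-V/def2-TZVP//B3LYP-D3(BJ)/def2-SVP in the gas phase in the series. I also want the spread from the functional used for the geometries. It comes out as a range of 1.4 kcal/mol between the lowest and the highest value of the barrier in electronic energy above the reactant at its lowest located minimum at B3LYP-D3(BJ)/def2-SVP in the gas phase in the series.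

Next comes the energy of the whole step. For the cyclopropyl member the two products are `O=C=O` and `[S-][N+]#Cc1cccc(C2CC2)c1`. The other three members give the same carbon dioxide and a chain carrying their own group. Does the reaction energy change from member to member along with the barrier? In rising order of the reaction energy in electronic energy between the separate, relaxed molecules of the two sides at ωB97M-V/def2-TZVP//B3LYP-D3(BJ)/def2-SVP in the gas phase: the cyclopropyl member, 21.8 kcal/mol, and the methoxymethyl member, 21.9 kcal/mol, and the acetyl member, 22.5 kcal/mol, and the formyl member, 22.7 kcal/mol, about the same.

Now I go to the transition state and look at the two bonds that break. What are their lengths there? The optimised structures have lengths of 2.06 Å for C7-O5 and 2.18 Å for S4-C8 at the transition state of the cyclopropyl member, and lengths of 2.04 Å for C7-O5 and 2.21 Å for S4-C8 at the transition state of the formyl member. For the remaining pair I find lengths of 2.05 Å for C7-O5 and 2.19 Å for S4-C8 at the transition state of the methoxymethyl member, and lengths of 2.05 Å for C7-O5 and 2.20 Å for S4-C8 at the transition state of the acetyl member.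

Lengths of two different kinds of bond are hard to set against each other, one to oxygen and one to sulfur. I turn to bond orders. By bond order is meant the Wiberg bond order in the IAO basis, at B3LYP-D3(BJ)/def2-SVP.

Which of the two breaking bonds has come further, and does the answer change with the group? I begin with the cyclopropyl member. There, C7-O5 has covered 74% of the way to its product bond order at the transition state of the cyclopropyl member, and S4-C8 has covered 49% of the way to its product bond order. Stated directly, at the transition state of the cyclopropyl member, S4-C8 is less advanced than C7-O5.

I move on to the formyl member. Here C7-O5 has covered 74% of the way to its product bond order at the transition state of the formyl member, and S4-C8 has covered 51% of the way to its product bond order. The computed comparison is that C7-O5 is further along than S4-C8 at the transition state of the formyl member.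

The methoxymethyl member is next. In the calculation, C7-O5 has covered 74% of the way to its product bond order at the transition state of the methoxymethyl member, and S4-C8 has covered 50% of the way to its product bond order. For this member, C7-O5 is further along than S4-C8 at the transition state of the methoxymethyl member.

That leaves the acetyl member. Its values are these: C7-O5 has covered 74% of the way to its product bond order at the transition state of the acetyl member, and S4-C8 has covered 50% of the way to its product bond order. The same question gets this answer: at the transition state of the acetyl member, S4-C8 is less advanced than C7-O5.

One question remains. Where does the saddle point stand on the path from the ring to the two products? The transition state is late in all four members.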